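On `Br[C:4]#[N+:1][O-:7]` a bromine sits on C4, N1 carries the formal plus charge and O7 the formal minus charge. On `COC(=O)[C:2](C1CC1)=[O:5]` the carbonyl carbon C2 carries a cyclopropyl ring and the methyl ester group, whose own carbonyl stands right next to the reacting atoms. The whole step as drawn: `Br[C:4]#[N+:1][O-:7].COC(=O)[C:2](C1CC1)=[O:5]>>COC(=O)[C@@:2]1(C2CC2)[O:7][N:1]=[C:4](Br)[O:5]1`. The step drawn here, read from left to right, is a 1,3-dipolar cycloaddition of a nitrile oxide to a carbonyl group.

Two bonds form, C4-O5 and O7-C2, and a ring of five atoms closes: C2, O7, N1, C4, O5. O5-C2 drops to a single bond, and C4-N1 is drawn triple on the left and double on the right. Bromine stays on C4. The cyclopropyl ring and the ester group stay on C2, which ends up as a ring carbon bearing two oxygens. The transition state is s-trans: the non-reacting carbonyl group on C2 has its oxygen on the side of its bond to C2 away from the double bond O5-C2.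

What, then, is the barrier of this step? From which starting point is it counted, how far does it move with the level of theory, and how far with the medium?

Energies are given in electronic energy at ωB97M-V/def2-TZVP//B3LYP-D3(BJ)/def2-SVP in the gas phase and a barrier is counted from the separated molecules, unless something else is named. The calculation finds a 9.8 kcal/mol barrier above the separated molecules, in electronic energy at ωB97M-V/def2-TZVP//B3LYP-D3(BJ)/def2-SVP in the gas phase.

The other starting point is the complex of the two partners, the minimum at the reactant end of the path. The same saddle point also carries a 16.3 kcal/mol barrier above the complex of the two partners, in electronic energy at ωB97M-V/def2-TZVP//B3LYP-D3(BJ)/def2-SVP in the gas phase. And how far apart do the two zeros lie? Counted from the complex of the two partners the barrier in electronic energy at B3LYP-D3(BJ)/def2-SVP in the gas phase is 8.5 kcal/mol higher than counted from the separated molecules. Keep basis-set superposition in mind: with a double-zeta basis, partners that sit close use each other's basis functions, so the complex and the saddle point both come out a few kcal/mol too low relative to the separated molecules.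

Now the level of theory, with the geometries held fixed. Level after level on the same structures (the saddle point and the minima on both sides, from B3LYP-D3(BJ)/def2-SVP), the barrier in electronic energy above the separated molecules in the gas phase reads 6.9 kcal/mol at B3LYP-D3(BJ)/def2-SVP, 9.9 kcal/mol at M06-2X/6-31G(d), 7.7 kcal/mol at PBE0-D3(BJ)/def2-SVP, 11.3 kcal/mol at ωB97X-D/def2-SVP and 9.8 kcal/mol at ωB97M-V/def2-TZVP. Each can be set against the level of the geometries. For the first of these comparisons, in electronic energy in the gas phase, the change from B3LYP-D3(BJ)/def2-SVP to M06-2X/6-31G(d)//B3LYP-D3(BJ)/def2-SVP raises the barrier, counted from the separated molecules, by 3.0 kcal/mol. For the second, in electronic energy in the gas phase, the change from B3LYP-D3(BJ)/def2-SVP to PBE0-D3(BJ)/def2-SVP//B3LYP-D3(BJ)/def2-SVP moves the barrier, counted from the separated molecules, by 0.8 kcal/mol: the two values count as about the same. For the third, in electronic energy in the gas phase, the change from B3LYP-D3(BJ)/def2-SVP to ωB97X-D/def2-SVP//B3LYP-D3(BJ)/def2-SVP raises the barrier, counted from the separated molecules, by 4.4 kcal/mol.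

The medium comes last, with four continuum treatments to go through. Going from the gas phase to a conductor-like polarizable continuum model of toluene at B3LYP-D3(BJ)/def2-SVP, in electronic energy, raises the barrier, counted from the separated molecules, by 1.5 kcal/mol. Beside it, going from the gas phase to the SMD (solvation model based on density) continuum model of toluene at B3LYP-D3(BJ)/def2-SVP, in electronic energy, raises the barrier, counted from the separated molecules, by 1.5 kcal/mol. The next pair starts here: going from the gas phase to a conductor-like polarizable continuum model of acetonitrile at B3LYP-D3(BJ)/def2-SVP, in electronic energy, raises the barrier, counted from the separated molecules, by 2.7 kcal/mol. Its partner: going from the gas phase to the SMD (solvation model based on density) continuum model of acetonitrile at B3LYP-D3(BJ)/def2-SVP, in electronic energy, raises the barrier, counted from the separated molecules, by 1.9 kcal/mol.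

Where does the step lead?

The step has a reaction energy that comes to -34.7 kcal/mol between the minima at the two ends of the path, in electronic energy at ωB97M-V/def2-TZVP//B3LYP-D3(BJ)/def2-SVP in the gas phase. The calculation gives a reaction energy that comes to -24.0 kcal/mol between the minima at the two ends of the path, in electronic energy at B3LYP-D3(BJ)/def2-SVP in the gas phase.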